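How does the four-membered ring in this molecule come open, and how much energy does that take?

Let us start with what the drawing tells us. The reactant, `CCC(=O)[C@@H:9]1[CH:1]=[N:5][CH2:4]1`, holds a four-membered ring. Walk round it: C9 is bonded to C1, C1 carries a double bond to N5, N5 is bonded to the methylene carbon C4, and C4 is bonded back to C9. C1 bears one hydrogen. C9 bears one hydrogen and the side chain, a carbonyl group that carries an ethyl group. So the carbonyl group stands directly on a reacting atom, C9.

Now set the two sides next to each other: `CCC(=O)[C@@H:9]1[CH:1]=[N:5][CH2:4]1>>CCC(=O)/[CH:9]=[CH:1]\[N:5]=[CH2:4]`. As drawn, from left to right, this step is a four-electron ring opening of a 1-azetine.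

Compare the bonds atom by atom. C9-C4 breaks, so the ring is lost and an open chain remains. C9-C1 rises to a double bond. N5-C4 rises to a double bond. C1-N5 drops to a single bond. Exactly one bond breaks, and the other three change in order. Reading along the chain on the right, the carbonyl group now stands on a carbon-carbon double bond, and C4 is a methylene end on N5.

We will follow the path from the reactant end to the product end and ask our questions as we reach them. Two conventions come first. Energies are given in electronic energy at B3LYP-D3(BJ)/def2-SVP in the gas phase, unless something else is named, and a barrier is counted from the minimum at the reactant end of the path. Also, by bond order is meant the Wiberg bond order in the IAO basis, by charge the IAO charge.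

The bond to watch is C9-C4, the one that breaks. 26% into the stretch of the path in which the bonds change, the electronic energy at B3LYP-D3(BJ)/def2-SVP in the gas phase stands at 25.0 kcal/mol above the minimum at the reactant end of the path; C9-C4 is 1.98 Å long (bond order 0.72).

Where does the transition state lie? The transition state lies at 38% of the stretch of the path in which the bonds change. Judged by how far the bond changes have come, the transition state is central. In it, the carbonyl group is turned s-trans to the forming C9-C1 double bond.

How high is the barrier? The calculation finds a 28.8 kcal/mol barrier in electronic energy above the minimum at the reactant end of the path at B3LYP-D3(BJ)/def2-SVP in the gas phase. Beside it stands a 32.8 kcal/mol barrier in electronic energy above the minimum at the reactant end of the path at ωB97M-V/def2-TZVP//B3LYP-D3(BJ)/def2-SVP in the gas phase.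

At what point is C9-C4 half changed? C9-C4 is half changed at 41% of the stretch of the path in which the bonds change.

In how many stages do the bonds change? Along the path the bonds change in one stage.

Look at C9-C4 once more, then. 99% into the stretch of the path in which the bonds change, the electronic energy at B3LYP-D3(BJ)/def2-SVP in the gas phase stands at 3.1 kcal/mol below the minimum at the reactant end of the path; C9-C4 is 2.78 Å long (bond order 0.08).

The point at 99% of that stretch is not the path's end: its energy stands 6.5 kcal/mol above the minimum at the product end of the path. For the whole step the calculation finds a reaction energy in electronic energy between the minima at the two ends of the path at B3LYP-D3(BJ)/def2-SVP in the gas phase that comes to -9.6 kcal/mol.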